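`C[CH-:4]/[NH+:7]=[N:8]\O.C[CH3:5]`

Two bonds have to be made and one broken in this case: C4-C5 forms, N8-H5 forms, and C5-H5 breaks. The partners are `C[CH-:4]/[NH+:7]=[N:8]\O` and ethane, `C[CH3:5]`, and the product is `C[CH:4]([NH:7][NH:8]O)[CH2:5]C`.

The drawn structures set out the task plainly. In the three-atom unit C4, N7, N8 the carbon C4 carries a formal negative charge and a methyl group, N7 carries a formal positive charge and one hydrogen, and N8 is doubly bonded to N7 and bears a hydroxyl group. Ethane offers only a saturated carbon, C5, and one of its hydrogens, H5. In the product C5 is attached to C4, the former H5 sits on N8, and the link between N7 and N8 is drawn single. The two ends of the three-atom unit thus take up the two fragments of one carbon-hydrogen bond of ethane, carbon going to carbon and hydrogen going to nitrogen.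

Several things are left open by the drawing. How high is the barrier for opening an ethane carbon-hydrogen bond in this way? Where on the path does the transition state lie? How far has each of the three bonds come at that point? Does the path contain one stage of bond change or several? What remains to be done near the product end?

Two conventions are needed to follow the path. On the population analysis, bond orders are Wiberg bond orders in the IAO basis. On the energies, what follows is electronic energy at B3LYP-D3(BJ)/def2-SVP in the gas phase wherever nothing else is named, with each barrier counted from the complex of the two partners.

On the shape of the path, along the path the bonds change in one stage. The place to inspect in detail is the top of the profile, and the atom to watch there is H5, held between C5 and N8, along with the gap that separates C4 from C5. In the computed profile, at 37% of the stretch of the path in which the bonds change the electronic energy at B3LYP-D3(BJ)/def2-SVP in the gas phase is 47.1 kcal/mol above the complex of the two partners, with C4-C5 at 2.43 Å (bond order 0.35), N8-H5 at 1.30 Å (0.46), C5-H5 at 1.40 Å (0.47). This point is the saddle point itself, and judged by how far the bond changes have come, the transition state is central.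

The height of that point is the quantity of chief interest in this case. The geometry level yields a barrier of 47.1 kcal/mol in electronic energy above the complex of the two partners at B3LYP-D3(BJ)/def2-SVP in the gas phase. A single-point evaluation on the same geometries returns a barrier of 45.9 kcal/mol in electronic energy above the complex of the two partners at ωB97M-V/def2-TZVP//B3LYP-D3(BJ)/def2-SVP in the gas phase.

These two figures are all that the calculation offers on the height of the profile. Rates and competing channels lie outside its scope, and this discussion makes no statement about them.

Beyond the saddle point the matter to look at is the carbon-carbon contact and the position of H5 relative to its former and its new partner. The product end of the stretch shows where the atoms stand there: at 97% of the stretch of the path in which the bonds change the electronic energy at B3LYP-D3(BJ)/def2-SVP in the gas phase is 5.5 kcal/mol above the complex of the two partners, with C4-C5 at 1.94 Å (bond order 0.88), N8-H5 at 1.02 Å (0.88), C5-H5 at 1.99 Å (0.03).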